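For the step `C(c1cc(C[CH:4]=[CH2:3])cc(c1O)O)N1CCC(CC1)CO.c1cc([C:9]#[N+:1][O-:6])ccc1F>>C(C1CCN(CC1)Cc1cc(C[C@H:4]2[O:6][N:1]=[C:9]([CH2:3]2)c2ccc(F)cc2)cc(O)c1O)O`, what do the new bonds C3-C9 and C4-O6 measure at the saddle point, and how large is the barrier?

The reaction is a cycloaddition of a nitrile oxide to a terminal alkene.

The structures come first. In the fluorophenyl nitrile oxide, C9 carries the fluorophenyl ring and is triple-bonded to N1, and N1 is bonded to O6. N1 bears a formal positive charge and O6 a formal negative charge. In the substrate, C3 is the methylene end of the double bond C3-C4. C4 carries a methylene group tied to a benzene ring, and that ring also bears two hydroxyl groups and a methylene group joined to the nitrogen of a piperidine ring. That piperidine ring holds a hydroxymethyl group.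

Two bonds form, C3-C9 and C4-O6, and no bond breaks. C3-C4 falls to a single bond. C9-N1 is a triple bond in the reactant and a double bond in the product. The product carries a new five-membered ring holding one nitrogen and one oxygen.

How high is the barrier, and where does the step lie in energy?

Both geometries and energies come from the neural network potential OrbMol v2. The potential mimics ωB97M-V/def2-TZVPD. A small network trained on similar steps at the potential's target DFT level corrected both geometries and energies.

What lengths do the two new bonds have at the saddle point? The saddle point shows a C3-C9 separation of 2.15 Å and C4-O6 at 2.30 Å. Beside these lengths stand C3-C9 measuring 1.50 Å at the product end and C4-O6 measuring 1.45 Å at the end of the path.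

Here GFN2-xTB provided the Wiberg bond orders and the charges. What bond orders go with the two transition-state lengths? The computation gives a C3-C9 bond order of 0.27 at the saddle and a C4-O6 bond order of 0.18. And the bonds C3-C4, C9-N1 and N1-O6? The same structure has a C3-C4 bond order of 1.68, a C9-N1 bond order of 2.08 and an N1-O6 bond order of 1.36.

Which partner gives charge, and which receives it? The substrate has given up electron density at the transition state, and the fluorophenyl nitrile oxide has taken up electron density at the transition state.

Here values are gas-phase electronic energy, measured from the separated molecules. The computed step has a barrier of 8.5 kcal/mol. For the two sides, the calculation puts an energy of reaction of -54.2 kcal/mol between the separated, relaxed molecules of the two sides. A single starting conformer stands behind the barrier.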